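`c1coc(/[CH:9]=[CH:5]/[CH:8]=[CH:4]\[CH:2]=[CH2:3])c1`

One new bond has to be made here, C3-C9, and nothing is broken outright. The starting material `c1coc(/[CH:9]=[CH:5]/[CH:8]=[CH:4]\[CH:2]=[CH2:3])c1` is an open chain of six carbons hanging from a furan ring: C9 carries the furan, and the chain runs through C5, C8, C4 and C2 out to the methylene end C3. Joining the two ends of that chain closes a six-membered carbocycle, `c1coc([C@H:9]2[CH2:3][CH:2]=[CH:4][CH:8]=[CH:5]2)c1`. The double bonds have to move over as the ring closes. C3-C2 drops to a single bond, C4-C8 drops to a single bond, and C5-C9 drops to a single bond. In between, C2-C4 rises to a double bond and C8-C5 rises to a double bond. Three double bonds go in, two come out, and C9 ends up as a stereocentre bearing the furan. The furan ring itself is drawn the same on both sides.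

For anyone planning to use this ring closure, the first thing to ask is how high the barrier is. The second is how much that answer depends on the method that was chosen. The saddle point and the minima on both sides were optimised once, at B3LYP-D3(BJ)/def2-SVP, and every other level is a single point on those structures. A word on conventions: the level is B3LYP-D3(BJ)/def2-SVP in the gas phase and the energies are given in electronic energy, unless something else is named; a barrier is counted from the reactant at its lowest located minimum.

How high is the climb at each level? Going through them one after another, on the geometries optimised at B3LYP-D3(BJ)/def2-SVP, the saddle point's and those of the minima on both sides, the barrier in electronic energy above the reactant at its lowest located minimum in the gas phase comes to 29.8 kcal/mol at B3LYP-D3(BJ)/def2-SVP, 28.3 kcal/mol at PBE0-D3(BJ)/def2-SVP, 28.9 kcal/mol at PBE0-D3(BJ)/def2-TZVP and 30.3 kcal/mol at ωB97X-D/def2-SVP.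

What does the ring closure give back? At the geometry's own level the calculation finds a reaction energy of -8.0 kcal/mol in electronic energy between the separate, relaxed molecules of the two sides at B3LYP-D3(BJ)/def2-SVP in the gas phase. Next in line stands a reaction energy of -13.7 kcal/mol in electronic energy between the separate, relaxed molecules of the two sides at PBE0-D3(BJ)/def2-SVP//B3LYP-D3(BJ)/def2-SVP in the gas phase. With the other basis set comes a reaction energy of -11.3 kcal/mol in electronic energy between the separate, relaxed molecules of the two sides at PBE0-D3(BJ)/def2-TZVP//B3LYP-D3(BJ)/def2-SVP in the gas phase. The remaining level yields a reaction energy of -15.9 kcal/mol in electronic energy between the separate, relaxed molecules of the two sides at ωB97X-D/def2-SVP//B3LYP-D3(BJ)/def2-SVP in the gas phase.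

How far does each barrier stand from that of the geometry's own level? In electronic energy in the gas phase, the change from B3LYP-D3(BJ)/def2-SVP to PBE0-D3(BJ)/def2-SVP//B3LYP-D3(BJ)/def2-SVP lowers the barrier, counted from the reactant at its lowest located minimum, by 1.4 kcal/mol. In electronic energy in the gas phase, the change from B3LYP-D3(BJ)/def2-SVP to PBE0-D3(BJ)/def2-TZVP//B3LYP-D3(BJ)/def2-SVP moves the barrier, counted from the reactant at its lowest located minimum, by 0.9 kcal/mol, which counts as about the same. In electronic energy in the gas phase, the change from B3LYP-D3(BJ)/def2-SVP to ωB97X-D/def2-SVP//B3LYP-D3(BJ)/def2-SVP moves the barrier, counted from the reactant at its lowest located minimum, by 0.5 kcal/mol, which counts as about the same.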